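On seeing `C[C@H:9]1[CH:4]=[CH:8][CH2:3][S@:7](=O)[O:6]1>>C/[CH:9]=[CH:4]\[CH:8]=[CH2:3].O=[S:7]=[O:6]`, the forecaster thought of a ring falling apart in a single motion into a diene and sulfur dioxide. As drawn, from left to right, this step is a retro-hetero-Diels-Alder loss of sulfur dioxide from a sultine to a diene.

What can be read off the drawing alone? The ring of the reactant has six atoms: C9, C4, C8, C3, S7 and O6. C9 carries the methyl group, and S7 carries an oxygen outside the ring. C3-S7 breaks and C9-O6 breaks. C3-C8 rises to a double bond, and so does C4-C9. C8-C4 drops to a single bond, and O6-S7 rises to a double bond.

What might one assume about the two breaking bonds? The forecaster reasoned that C3-S7 was long and weak to begin with and that sulfur was a soft leaving partner. It judged C9-O6 to be a stiff bond. It inferred a length for each bond at the transition state from these traits. With both bonds partly broken and the diene only partly formed, the transition state should sit between the two ends of the path. The forecaster reasoned that the escape of a small gaseous molecule would give the step a strong entropic push. It expected that push to ease the climb in free energy.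

Each of these ideas needs a number before it can be weighed. How long is C3-S7 at each end of the stretch in question? The calculation starts from a C3-S7 distance of 1.85 Å at the reactant end of the path and arrives at a C3-S7 distance of 2.31 Å at the transition state. The forecast of 2.45 Å for C3-S7 is 0.14 Å longer than the calculated value and counts as a hit.

The next question concerns the carbon-oxygen bond. The optimised structures have a C9-O6 distance of 1.44 Å at the reactant end of the path and a C9-O6 distance of 2.00 Å at the transition state. The forecast of 2.05 Å for C9-O6 is 0.05 Å longer than the calculated value and counts as a hit.

A length alone does not say how much of a bond remains, so what do the bond orders say? The charges are IAO charges and the bond orders are of Wiberg's kind, in the IAO basis, at B3LYP-D3(BJ)/def2-SVP. The bond order of C3-S7 at the transition state, 0.39, and that of C9-O6, 0.37, are about the same. And what of the other bonds in the ring? The optimised transition state has C3-C8 with a bond order of 1.38 at the transition state, C4-C9 with a bond order of 1.37 and C8-C4 with a bond order of 1.47. Beside them stands O6-S7 with a bond order of 1.11.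

How much of the way have the breaking bonds come? C3-S7 has covered 56% of the way to its product bond order, and C9-O6 has covered 61% of the way to its product bond order. The two breaking bonds have made 59% of their change in bond order on average. Along the path C9-O6 and C3-S7 change together. The path runs in one stage. For the place of the transition state along the path, the blind forecast that the transition state would be central holds: this is a central transition state.

How is charge shared on the two labelled atoms of the departing sulfur dioxide? The calculation has O6 with a charge of -0.57 e at the reactant end of the path and O6 with a charge of -0.70 e at the transition state. At the sulfur it has S7 with a charge of 1.25 e at the reactant end of the path and S7 with a charge of 1.26 e at the transition state.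

The remaining questions concern energy: what the whole step costs, and how high the climb is. The level is ωB97M-V/def2-TZVP//B3LYP-D3(BJ)/def2-SVP in the gas phase and the energies are given in free energy (harmonic, 1 atm), unless something else is named; a barrier is counted from the minimum at the reactant end of the path. This step's numbers are for its endo transition state. For the whole step the calculation finds a reaction energy in free energy (harmonic, 1 atm) between the minima at the two ends of the path at ωB97M-V/def2-TZVP//B3LYP-D3(BJ)/def2-SVP in the gas phase that comes to 3.5 kcal/mol. The path from `C[C@H]1C=CC[S@](=O)O1` meets a 27.7 kcal/mol barrier in free energy (harmonic, 1 atm) above the minimum at the reactant end of the path at ωB97M-V/def2-TZVP//B3LYP-D3(BJ)/def2-SVP in the gas phase. The blind forecast of 23.0 kcal/mol for the barrier in free energy (harmonic, 1 atm) above the minimum at the reactant end of the path at ωB97M-V/def2-TZVP//B3LYP-D3(BJ)/def2-SVP in the gas phase lies 4.7 kcal/mol under the calculated value.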